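`[CH2:3]=[N+:6]=[N-:7].CC[C:8](C)=[S:2]`

Five atoms make up the ring in which the bonds change: C3, N6, N7, C8 and S2. The step as drawn is `[CH2:3]=[N+:6]=[N-:7].CC[C:8](C)=[S:2]>>CC[C@@:8]1(C)[N:7]=[N:6][CH2:3][S:2]1`. As drawn, from left to right, this step is a 1,3-dipolar cycloaddition of a diazo compound to a thiocarbonyl group. Partner A is `[CH2:3]=[N+:6]=[N-:7]`, which bears C3, N6 and N7, and partner B is `CC[C:8](C)=[S:2]`, which bears S2 and C8.

Reading the drawing, two bonds have to form: C3-S2 forms at one end of the ring, and N7-C8 forms at the other. S2-C8 is drawn double and drops to a single bond. C3-N6 is also drawn double and drops to a single bond. The formal plus on N6 and the formal minus on N7 are gone in the product, where N6 and N7 stand in a neutral ring, joined by a double bond. What sits on the reacting carbons? C3 carries two hydrogens and nothing else. C8 carries a methyl and an ethyl group, and in the product it has four different neighbours: S2, N7 and those two groups.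

That leaves several things open. How long are the new bonds at the saddle point? Which partner gives electrons? What does it cost to bend each partner into shape? How high is the climb, and where does the step end?

Start with the saddle point. The calculation locates it with a single imaginary frequency of 347i cm-1 and lengths of 2.49 Å for C3-S2 and 2.25 Å for N7-C8 at the transition state. The product has C3-S2 measuring 1.83 Å at the product end of the path and N7-C8 measuring 1.48 Å.

Bond orders give a second view of the same structure. The charges are IAO charges and the bond orders are of Wiberg's kind, in the IAO basis, at B3LYP-D3(BJ)/def2-SVP. How far has each new bond come by now? The transition state has a bond order of 0.33 for C3-S2 at the transition state and a bond order of 0.30 for N7-C8. As a share of the whole change, C3-S2 stands at 32% of its change in bond order, and N7-C8 stands at 29% of its change in bond order. Does one of them run ahead of the other? At the transition state, C3-S2 and N7-C8 are about equally far along. The old bonds of the two partners show a bond order of 1.36 for C3-N6 at the transition state, a bond order of 1.53 for S2-C8 and a bond order of 2.27 for N6-N7. Where does this place the saddle point on the path? The transition state is early, and the path has a single stage.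

Now the electrons. Which partner gives them up? Partner A has given up 0.14 e of charge at the transition state, and partner B has taken up 0.14 e of charge at the transition state. What do the frontier orbitals say about the two possible directions? The gap from the HOMO of partner A to the LUMO of partner B at B3LYP-D3(BJ)/def2-SVP, 4.3 eV, and the gap from the HOMO of partner B to the LUMO of partner A at B3LYP-D3(BJ)/def2-SVP, 4.4 eV, are about the same.

Now the energy. Unless something else is named, an energy here is an electronic energy at ωB97M-V/def2-TZVP on geometries from B3LYP-D3(BJ)/def2-SVP in the gas phase, and a barrier is counted from the complex of the two partners. For the climb, the calculation gives a barrier of 10.0 kcal/mol in electronic energy above the complex of the two partners at ωB97M-V/def2-TZVP//B3LYP-D3(BJ)/def2-SVP in the gas phase. What goes into bending the two partners into shape? The electronic distortion energy of partner A at B3LYP-D3(BJ)/def2-SVP in the gas phase, 14.2 kcal/mol, is larger than that of partner B, 5.0 kcal/mol. Against that cost stands an electronic interaction energy of -16.5 kcal/mol between the two distorted partners at the transition state at B3LYP-D3(BJ)/def2-SVP in the gas phase.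

Where does the step end? The calculation closes it with a reaction energy in electronic energy between the minima at the two ends of the path at ωB97M-V/def2-TZVP//B3LYP-D3(BJ)/def2-SVP in the gas phase that comes to -32.3 kcal/mol.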